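Given the reaction `C[C:5]1(C)[C:4](=O)[O:8][C@H:9]1c1ncco1>>C[C:5](C)=[C:4]=O.c1coc([CH:9]=[O:8])n1`, which bonds change in this step, and how high is its barrier?

C9 carries one hydrogen and an oxazole ring, attached through the ring carbon that stands between the ring nitrogen and the ring oxygen. Its neighbour C5 carries two methyl groups and no hydrogen. C4 is the carbonyl carbon of a lactone, bonded to C5 and to the ring oxygen O8, and O8 closes the ring through its bond to C9. The ring C5, C4, O8, C9 has four members, and C9 is the one stereocentre of the reactant `CC1(C)C(=O)O[C@H]1c1ncco1`.

The right-hand side holds two molecules, the ketene `C[C:5](C)=[C:4]=O` and the aldehyde `[O:8]=[CH:9]c1ncco1`. Going atom by atom, C5 keeps both methyl groups and C4 keeps its carbonyl oxygen, and these two carbons make up the ketene. C9 keeps its hydrogen and the oxazole ring, O8 stays on C9, and this pair becomes the aldehyde group.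

The four-membered ring therefore splits across, between these two pairs. C5-C9 breaks and O8-C4 breaks: two bonds break, they stand opposite each other in the ring, and no bond forms. The other two ring bonds are the ones that change in order: C5-C4 rises to a double bond, and C9-O8 rises to a double bond. C4 then bears two double bonds, one to C5 and one to its carbonyl oxygen. The stereocentre at C9 is gone in the aldehyde. The bonds within the oxazole ring and those to the methyl groups are drawn alike on both sides and stand outside the list of changes. One molecule thus gives two, in a reaction written as one step. What remains to answer is the height of the barrier.

Energies are electronic, at B3LYP-D3(BJ)/def2-SVP; the barrier is counted from the minimum at the reactant end of the path; each number in a solvent rests on single points at the gas-phase geometries and is set against the gas phase; 0.5 kcal/mol or less counts as about the same. For this cleavage the calculation finds a barrier of 55.0 kcal/mol in the gas phase. Acetonitrile raises the barrier by 0.6 kcal/mol in the conductor-like model and raises it by 1.1 kcal/mol in SMD. Toluene raises the barrier by 0.4 kcal/mol in the conductor-like model and raises it by 0.6 kcal/mol in SMD: the first counts as about the same as in the gas phase. Acetonitrile and toluene leave the barrier 0.2 kcal/mol apart, which counts as about the same, both in the conductor-like model. Charges are IAO charges. The labelled atoms are C4, C5, O8 and C9 as drawn, where C5-C9 and O8-C4 break and C5-C4 and C9-O8 each rise to a double bond. Signs aside, the labelled atoms bear 0.17 e more charge at the transition state than at the reactant end of the path. Of every 100 of the 2,962 steps computed alike whose labelled atoms bear over 0.10 e more charge, signs aside, at the transition state, acetonitrile in the conductor-like model lowers the barrier in 71, leaves it about the same in 20 and raises it in 9: this step is one of the 9 with the higher barrier; in SMD acetonitrile raises this step's barrier. On the same geometries the more reliable ωB97M-V/def2-TZVP puts this step's gas-phase barrier about 8 kcal/mol higher than B3LYP-D3(BJ)/def2-SVP does, which would make it about 63 kcal/mol.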